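`CO[C:5]([CH:1]=[CH2:9])=[CH2:3].O=C1OC[CH:2]=[CH:8]1`

Student: How close can one come to the saddle point of this ring closure from the drawn structures alone, and how high does the climb come out?

Tutor: Let me begin where a forecaster began who had only the drawings. The forecaster pictured a cycloaddition through one transition state. The forecaster reasoned that the methoxy group would push electron density into its four-carbon chain, and that this push would be felt chiefly at C3, the end attached to the methoxy-bearing C5. In the forecaster's view the carbonyl group of the lactone should draw density mainly from C2, and C8 should be the weaker electrophilic site. The forecaster argued that the given pairing would join the stronger nucleophilic end to the weaker electrophilic carbon, and that this mismatch should mute the polarisation and push the barrier up somewhat. It reasoned that the bond to C2 would be the somewhat shorter of the two new bonds, with C3-C8 expected to trail slightly. The barrier was expected in the usual range for a moderately activated meeting of two molecules in the gas phase. The forecaster thought that a strongly exergonic reaction should place the transition state early, with long forming bonds.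

Now the structures themselves. The reaction is `CO[C:5]([CH:1]=[CH2:9])=[CH2:3].O=C1OC[CH:2]=[CH:8]1>>CO[C:5]1=[CH:1][CH2:9][C@H:2]2COC(=O)[C@H:8]2[CH2:3]1`, and partner A is `[CH2:9]=[CH:1][C:5](=[CH2:3])OC`, which bears C1, C3, C5 and C9, and partner B is `O=C1[CH:8]=[CH:2]CO1`, which bears C2 and C8. C9-C2 forms and C3-C8 forms, which closes a new six-membered carbon ring onto the five-membered lactone ring. In the drawings C9-C1 drops to a single bond, C5-C3 drops to a single bond and C2-C8 drops to a single bond, while C1-C5 rises to a double bond that still carries the methoxy group. At the exo saddle point the reacting atoms form a ring of six atoms, and the path runs in one stage.

The geometry comes next, one new bond at a time. The optimised saddle point has C9-C2 measuring 2.17 Å at the transition state. On that distance, the forecast of 2.18 Å for C9-C2 is 0.01 Å longer than the calculated value and counts as a hit. The other new bond appears with C3-C8 measuring 2.29 Å. The forecast of 2.32 Å for C3-C8 is 0.03 Å longer than the calculated value and counts as a hit. The motion across the saddle belongs to a single imaginary frequency of 501i cm-1.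

How far have the bonds come at this point? A word on definitions is needed here: bond orders are Wiberg bond orders in the IAO basis and charges are IAO charges, at B3LYP-D3(BJ)/def2-SVP. In the calculation C9-C2 has covered 39% of the way to its product bond order at the transition state, and C3-C8 has covered 33% of the way to its product bond order. Across the pair, the two forming bonds have made 36% of their change in bond order on average. As to where the saddle point lies along the path, the blind forecast that the transition state would be early holds: this is an early transition state.

That leaves the energies, and their convention is this: unless something else is named, an energy here is a free energy (low modes after Grimme, 1 atm) at ωB97M-V/def2-TZVP on geometries from B3LYP-D3(BJ)/def2-SVP in the gas phase, and a barrier is counted from the separated molecules. The two sides of the reaction are separated by a reaction energy of -24.4 kcal/mol in free energy (low modes after Grimme, 1 atm) between the separate, relaxed molecules of the two sides at ωB97M-V/def2-TZVP//B3LYP-D3(BJ)/def2-SVP in the gas phase. For your second question, the climb itself, the calculation finds a 38.2 kcal/mol barrier in free energy (low modes after Grimme, 1 atm) above the separated molecules at ωB97M-V/def2-TZVP//B3LYP-D3(BJ)/def2-SVP in the gas phase. Set against that number, the blind forecast of 29.0 kcal/mol for the barrier in free energy (low modes after Grimme, 1 atm) above the separated molecules at ωB97M-V/def2-TZVP//B3LYP-D3(BJ)/def2-SVP in the gas phase lies 9.2 kcal/mol under the calculated value.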